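Student: Which number is the barrier of this step, when one saddle point can be quoted in so many ways?

Tutor: Begin with the ring of atoms in which the bonds change, and read it off the reaction `CO[c:9]1[cH:2][cH:7]o[cH:3]1.C/[N:6]=[CH:1]/c1cccnc1>>CO[C:9]1=[CH:2][C@H:7]2O[C@@H:3]1[C@H:1](c1cccnc1)[N:6]2C`. The reacting atoms C3, C9, C2, C7, N6 and C1 form that ring of six at the transition state, which is exo. Two bonds form, C3-C1 and C7-N6. C9-C2 rises to a double bond, and C1-N6 drops to a single bond. As drawn, from left to right, this step is a hetero-Diels-Alder reaction of a diene with a heterodienophile. There is one saddle point to place. How high does it stand above the two molecules? How far does that height move from one kind of energy to the next? And from which point is the count to start?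

Unless something else is named, barriers are counted from the separated molecules and given in electronic energy, in the gas phase, at ωB97M-V/def2-TZVP//B3LYP-D3(BJ)/def2-SVP. The calculation assigns the step a barrier that comes to 25.3 kcal/mol above the separated molecules, in electronic energy at ωB97M-V/def2-TZVP//B3LYP-D3(BJ)/def2-SVP in the gas phase. Next along the line of energies comes a barrier that comes to 26.5 kcal/mol above the separated molecules, in electronic energy with zero-point energy at ωB97M-V/def2-TZVP//B3LYP-D3(BJ)/def2-SVP in the gas phase. Then comes a barrier that comes to 25.9 kcal/mol above the separated molecules, in enthalpy at ωB97M-V/def2-TZVP//B3LYP-D3(BJ)/def2-SVP in the gas phase. Free energy is the next stop on this line, and the first value there is a barrier that comes to 40.0 kcal/mol above the separated molecules, in free energy (harmonic, 1 atm) at ωB97M-V/def2-TZVP//B3LYP-D3(BJ)/def2-SVP in the gas phase. The treatment of low modes after Grimme places the entropy of each vibration between that of a harmonic oscillator and that of a free rotor, the softer the vibration the closer to the rotor, while zero-point energy and enthalpy stay harmonic. That treatment gives a barrier that comes to 40.8 kcal/mol above the separated molecules, in free energy (low modes after Grimme, 1 atm) at ωB97M-V/def2-TZVP//B3LYP-D3(BJ)/def2-SVP in the gas phase. The standard state is the last thing to vary on this line. Its harmonic form shows a barrier that comes to 38.1 kcal/mol above the separated molecules, in free energy (harmonic, 1 M) at ωB97M-V/def2-TZVP//B3LYP-D3(BJ)/def2-SVP in the gas phase. The treatment after Grimme shows a barrier that comes to 38.9 kcal/mol above the separated molecules, in free energy (low modes after Grimme, 1 M) at ωB97M-V/def2-TZVP//B3LYP-D3(BJ)/def2-SVP in the gas phase.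

Each of those values belongs to the same saddle point. Now, from where is the barrier counted? Two partners offer two starting points, the separated molecules and the complex that they form. Taking the complex as the zero, the step has a barrier that comes to 31.8 kcal/mol above the complex of the two partners, in electronic energy at ωB97M-V/def2-TZVP//B3LYP-D3(BJ)/def2-SVP in the gas phase. On this zero the free energy gives a barrier that comes to 34.2 kcal/mol above the complex of the two partners, in free energy (low modes after Grimme, 1 M) at ωB97M-V/def2-TZVP//B3LYP-D3(BJ)/def2-SVP in the gas phase. Counted from the complex of the two partners the barrier in electronic energy at B3LYP-D3(BJ)/def2-SVP in the gas phase is 8.9 kcal/mol higher than counted from the separated molecules. The depth of the complex is no sharp number here: in a double-zeta basis close partners borrow each other's basis functions, and that lowers both the complex and the transition state by a few kcal/mol against the separated molecules.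

Where does the step lead? The path has a 9.7 kcal/mol reaction energy between the minima at the two ends of the path, in electronic energy at B3LYP-D3(BJ)/def2-SVP in the gas phase. The step has a 3.2 kcal/mol reaction energy between the minima at the two ends of the path, in electronic energy at ωB97M-V/def2-TZVP//B3LYP-D3(BJ)/def2-SVP in the gas phase.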